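Look at this step with me: `[CH2:3]=[S+:5][O-:2].C/[CH:7]=[CH:6]\C=O>>C[C@@H:7]1[CH2:3][S:5][O:2][C@@H:6]1C=O`.

Which bonds have to be made? Two of them, C3-C7 and O2-C6. Which bonds have to be broken? As drawn, none outright. C3-S5 drops to a single bond, and C7-C6 drops to a single bond. Walk round the atoms of the product and you find a ring of five atoms: C3, S5, O2, C6 and C7. C7 keeps its methyl group and C6 keeps its formyl group. The step drawn here, read from left to right, is a 1,3-dipolar cycloaddition of a sulfine (a thiocarbonyl oxide) to an alkene.

You need one saddle point for this step. In the calculation it is exo, with the formyl C=O s-cis to the reacting C7-C6 double bond, and its reacting atoms form a ring of five atoms. That saddle point and the minima on both sides were optimised at B3LYP-D3(BJ)/def2-SVP, and each other level you meet today is a single point on those geometries.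

Two questions are open. How high is the barrier at the level of the geometry? And how far does that number differ from level to level?

One convention for the energies: what follows is electronic energy at B3LYP-D3(BJ)/def2-SVP in the gas phase wherever nothing else is named, with each barrier counted from the separated molecules.

Take the shifts first, one level at a time. Going from B3LYP-D3(BJ)/def2-SVP to B3LYP/6-31G(d)//B3LYP-D3(BJ)/def2-SVP, in electronic energy in the gas phase, raises the barrier, counted from the separated molecules, by 7.4 kcal/mol. What about the next single point? Going from B3LYP-D3(BJ)/def2-SVP to B3LYP/def2-SVP//B3LYP-D3(BJ)/def2-SVP, in electronic energy in the gas phase, raises the barrier, counted from the separated molecules, by 7.5 kcal/mol. Now change the basis set alone. Going from B3LYP-D3(BJ)/def2-SVP to B3LYP-D3(BJ)/def2-TZVP//B3LYP-D3(BJ)/def2-SVP, in electronic energy in the gas phase, raises the barrier, counted from the separated molecules, by 7.3 kcal/mol. And the last single point? Going from B3LYP-D3(BJ)/def2-SVP to PBE0-D3(BJ)/def2-TZVP//B3LYP-D3(BJ)/def2-SVP, in electronic energy in the gas phase, raises the barrier, counted from the separated molecules, by 6.0 kcal/mol.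

What are the barriers themselves, level by level, in that same order? Starting from the level of the geometry, the barrier in electronic energy above the separated molecules in the gas phase, always with the saddle point and the minima on both sides as optimised at B3LYP-D3(BJ)/def2-SVP, comes to 8.2 kcal/mol at B3LYP-D3(BJ)/def2-SVP, 15.6 kcal/mol at B3LYP/6-31G(d), 15.7 kcal/mol at B3LYP/def2-SVP, 15.5 kcal/mol at B3LYP-D3(BJ)/def2-TZVP and 14.2 kcal/mol at PBE0-D3(BJ)/def2-TZVP.

Now turn to the two ends of the path. What separates the two sides of the reaction? The calculation has a reaction energy of -41.3 kcal/mol in electronic energy between the separate, relaxed molecules of the two sides at B3LYP-D3(BJ)/def2-SVP in the gas phase. Next comes a reaction energy of -33.9 kcal/mol in electronic energy between the separate, relaxed molecules of the two sides at B3LYP/6-31G(d)//B3LYP-D3(BJ)/def2-SVP in the gas phase. The following single point brings a reaction energy of -34.5 kcal/mol in electronic energy between the separate, relaxed molecules of the two sides at B3LYP/def2-SVP//B3LYP-D3(BJ)/def2-SVP in the gas phase. Then you have a reaction energy of -24.2 kcal/mol in electronic energy between the separate, relaxed molecules of the two sides at B3LYP-D3(BJ)/def2-TZVP//B3LYP-D3(BJ)/def2-SVP in the gas phase. The series closes with a reaction energy of -33.2 kcal/mol in electronic energy between the separate, relaxed molecules of the two sides at PBE0-D3(BJ)/def2-TZVP//B3LYP-D3(BJ)/def2-SVP in the gas phase.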